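`Fc1cccc[c:2]1[C:1](=[O:9])[N-:8][Cl:7]`

The nitrogen N8 of the reactant bears a formal negative charge and carries the chlorine Cl7. N8 is bonded to the carbonyl carbon C1, which holds the oxygen O9 and is attached to the ring carbon C2. A fluorine stands on the ring atom next to C2. The step as drawn is `Fc1cccc[c:2]1[C:1](=[O:9])[N-:8][Cl:7]>>Fc1cccc[c:2]1[N:8]=[C:1]=[O:9].[Cl-:7]`. As drawn, from left to right, this step is a Hofmann rearrangement of an N-haloamide anion to an isocyanate and a halide ion. C2-N8 forms, and C2-C1 and N8-Cl7 break, while C1-N8 rises to a double bond.

The forecaster pictured these changes in one concerted motion, with C2 bridging C1 and N8. It reasoned that the negative charge of the reactant would be spread over N8, O9 and to a degree the chlorine. The forecaster thought that part of this stabilization would be given up as the nitrogen pyramidalized and the ring began to bridge. It argued that the pi system of the ring could hold partial positive character at C2. The forecaster judged that the inductive pull of the fluorine would make the ring somewhat less willing to migrate, and that its lone pair would feed the ipso position. It also reasoned that the fluorine would twist the amide out of conjugation with the ring, which would help the ring reach the bridging geometry. The forecaster weighed these effects to reach its value for the barrier.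

The overall change was expected to be strongly downhill. The forecaster reasoned that the isocyanate would gain two very strong cumulated bonds and that the weak nitrogen-chlorine bond would be relieved. It judged that the solvent continuum would solvate the released chloride very well, and that moving charge from a delocalized anion onto compact chloride would be a favorable trade.

What follows is electronic energy at ωB97M-V/def2-TZVP on geometries from B3LYP-D3(BJ)/ma-def2-SVP (with p functions on hydrogen) in a conductor-like polarizable continuum model of water wherever nothing else is named, with each barrier counted from the reactant at its lowest located minimum; the geometries were optimised in that medium too. The calculation places the saddle point at a barrier of 21.5 kcal/mol in electronic energy above the reactant at its lowest located minimum at ωB97M-V/def2-TZVP//B3LYP-D3(BJ)/ma-def2-SVP (with p functions on hydrogen) in a conductor-like polarizable continuum model of water. The blind forecast of 23.0 kcal/mol for the barrier in electronic energy above the reactant at its lowest located minimum at ωB97M-V/def2-TZVP//B3LYP-D3(BJ)/ma-def2-SVP (with p functions on hydrogen) in a conductor-like polarizable continuum model of water came out 1.5 kcal/mol too high, which counts as a hit.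

The level of theory is the first thing to vary. On the geometries optimised at B3LYP-D3(BJ)/ma-def2-SVP (with p functions on hydrogen), the saddle point's and those of the minima on both sides, the barrier in electronic energy above the reactant at its lowest located minimum in a conductor-like polarizable continuum model of water comes to 14.2 kcal/mol at B3LYP-D3(BJ)/ma-def2-SVP (with p functions on hydrogen), 21.6 kcal/mol at M06-2X/def2-TZVP, 18.9 kcal/mol at PBE0-D3(BJ)/def2-TZVP, 20.3 kcal/mol at ωB97X-D/def2-TZVP and 21.5 kcal/mol at ωB97M-V/def2-TZVP.

The continuum medium comes next. Going from the gas phase to a conductor-like polarizable continuum model of dichloromethane at B3LYP-D3(BJ)/ma-def2-SVP (with p functions on hydrogen), both on the geometries optimised in a conductor-like polarizable continuum model of water, in electronic energy, lowers the barrier, counted from the reactant at its lowest located minimum, by 4.4 kcal/mol. Going from the gas phase to a conductor-like polarizable continuum model of acetonitrile at B3LYP-D3(BJ)/ma-def2-SVP (with p functions on hydrogen), both on the geometries optimised in a conductor-like polarizable continuum model of water, in electronic energy, lowers the barrier, counted from the reactant at its lowest located minimum, by 5.3 kcal/mol. Going from the gas phase to a conductor-like polarizable continuum model of water at B3LYP-D3(BJ)/ma-def2-SVP (with p functions on hydrogen), both on the geometries optimised in a conductor-like polarizable continuum model of water, in electronic energy, lowers the barrier, counted from the reactant at its lowest located minimum, by 5.4 kcal/mol.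

That leaves the destination of the step. The path ends with a -38.6 kcal/mol reaction energy in electronic energy between the minima at the two ends of the path at ωB97M-V/def2-TZVP//B3LYP-D3(BJ)/ma-def2-SVP (with p functions on hydrogen) in a conductor-like polarizable continuum model of water. The step also has a -46.2 kcal/mol reaction energy in electronic energy between the minima at the two ends of the path at B3LYP-D3(BJ)/ma-def2-SVP (with p functions on hydrogen) in a conductor-like polarizable continuum model of water. The calculation gives a -35.5 kcal/mol reaction energy in electronic energy between the separate, relaxed molecules of the two sides at ωB97M-V/def2-TZVP//B3LYP-D3(BJ)/ma-def2-SVP (with p functions on hydrogen) in a conductor-like polarizable continuum model of water. The blind forecast of -38.0 kcal/mol for the reaction energy in electronic energy between the separate, relaxed molecules of the two sides at ωB97M-V/def2-TZVP//B3LYP-D3(BJ)/ma-def2-SVP (with p functions on hydrogen) in a conductor-like polarizable continuum model of water came out 2.5 kcal/mol too low.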